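At the saddle point of the step `FC(F)(F)[C:8](=[NH:2])[O:5][CH2:3]/[CH:9]=[CH:6]\F>>FC(F)(F)[C:8]([NH:2][C@H:6](F)[CH:9]=[CH2:3])=[O:5]`, six reacting atoms form a ring, N2, C8, O5, C3, C9 and C6, and the shape of this ring is a chair.

As drawn, from left to right, this step is a [3,3]-sigmatropic rearrangement of an allylic imidate to an amide (the Overman type).

In the reactant, C8 carries the trifluoromethyl group, a double bond to N2 and a single bond to O5. O5 is joined to the methylene carbon C3, C3 is joined to C9, and C9 is joined by a double bond to C6, which bears a fluorine atom. In the product, N2 and C6 are bonded: N2-C6 forms and O5-C3 breaks. C8-O5 rises to a double bond and N2-C8 drops to a single bond. C3-C9 rises to a double bond and C9-C6 drops to a single bond. C6 then carries fluorine, hydrogen, N2 and C9, and C3 is a methylene end.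

The saddle point and the minima on both sides were optimised at B3LYP-D3(BJ)/def2-SVP in gas phase. Three further levels enter as single points on those structures. How high is the barrier at each level? What reaction energy goes with each level? By how much does each barrier differ from the one at the level of the optimisation?

Unless the sentence names something else, read every energy as electronic energy at B3LYP-D3(BJ)/def2-SVP in the gas phase and every barrier as measured from the reactant at its lowest located minimum. The step starts from a barrier that comes to 31.8 kcal/mol above the reactant at its lowest located minimum, in electronic energy at B3LYP-D3(BJ)/def2-SVP in the gas phase. The first single point on the optimised structures gives a barrier that comes to 30.3 kcal/mol above the reactant at its lowest located minimum, in electronic energy at B3LYP-D3(BJ)/6-31G(d)//B3LYP-D3(BJ)/def2-SVP in the gas phase. The second yields a barrier that comes to 37.8 kcal/mol above the reactant at its lowest located minimum, in electronic energy at M06-2X/6-311+G(d,p)//B3LYP-D3(BJ)/def2-SVP in the gas phase. The third yields a barrier that comes to 37.3 kcal/mol above the reactant at its lowest located minimum, in electronic energy at ωB97X-D/6-311+G(d,p)//B3LYP-D3(BJ)/def2-SVP in the gas phase.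

The overall change from reactant to product comes next, in the same sequence of levels. The optimised structures carry a reaction energy of -21.3 kcal/mol between the reactant and the product, each at its lowest located minimum, in electronic energy at B3LYP-D3(BJ)/def2-SVP in the gas phase. The first single point gives a reaction energy of -19.4 kcal/mol between the reactant and the product, each at its lowest located minimum, in electronic energy at B3LYP-D3(BJ)/6-31G(d)//B3LYP-D3(BJ)/def2-SVP in the gas phase. The second gives a reaction energy of -18.9 kcal/mol between the reactant and the product, each at its lowest located minimum, in electronic energy at M06-2X/6-311+G(d,p)//B3LYP-D3(BJ)/def2-SVP in the gas phase. The third gives a reaction energy of -21.6 kcal/mol between the reactant and the product, each at its lowest located minimum, in electronic energy at ωB97X-D/6-311+G(d,p)//B3LYP-D3(BJ)/def2-SVP in the gas phase.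

The shifts of the barrier against the level of the optimisation remain, again in this sequence. From B3LYP-D3(BJ)/def2-SVP to B3LYP-D3(BJ)/6-31G(d)//B3LYP-D3(BJ)/def2-SVP the barrier, counted from the reactant at its lowest located minimum, falls by 1.5 kcal/mol; both barriers are in electronic energy in the gas phase. From B3LYP-D3(BJ)/def2-SVP to M06-2X/6-311+G(d,p)//B3LYP-D3(BJ)/def2-SVP the barrier, counted from the reactant at its lowest located minimum, rises by 6.0 kcal/mol; both barriers are in electronic energy in the gas phase. From B3LYP-D3(BJ)/def2-SVP to ωB97X-D/6-311+G(d,p)//B3LYP-D3(BJ)/def2-SVP the barrier, counted from the reactant at its lowest located minimum, rises by 5.5 kcal/mol; both barriers are in electronic energy in the gas phase.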